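The bonds to be made and broken can be read from the labelled reaction `CC(O)[CH:7](C)[NH:6][CH2:9][CH3:8]>>[CH4:8].C[C@@H](O)[C-:7](C)[NH+:6]=[CH2:9]`: C8-H7 forms, while C7-H7 and C9-C8 break. By its class are meant the steps of two public data sets, computed anew, that share its pattern of bonds formed, broken and changed in order between the same elements. The reactant, `[CH3:8][CH2:9][NH:6][CH:7](C)C(C)O`, is an open-chain secondary amine that also carries a hydroxyl group. Its nitrogen, N6, bears one hydrogen, an ethyl group and C7. The ethyl group consists of the methylene carbon C9, bonded to N6, and the methyl carbon C8 at its end. C7 bears H7, a methyl group and a neighbouring carbon, and that neighbour holds the hydroxyl group, a hydrogen and a second methyl group. This hydroxyl-bearing carbon stands outside the set of reacting atoms, and none of its bonds is made or broken. In the step, the methyl carbon C8 is lost from C9 and takes up H7 from C7, which gives methane, `[CH4:8]`. The other product is `[CH2:9]=[NH+:6][C-:7](C)[C@@H](C)O`. In it, C9-N6 rises to a double bond, which leaves C9 as a methylene end. N6 keeps its hydrogen and bears a formal positive charge. C7, now without a hydrogen, bears a formal negative charge beside its methyl group and the hydroxyl-bearing carbon. The reactant is uncharged, and the two formal charges of this second product cancel. The hydroxyl-bearing carbon has a defined configuration as the product is drawn, whereas the reactant is drawn with none. At the saddle point the reacting atoms C7, N6, C9, C8 and H7 form a ring of five atoms. On geometries from B3LYP-D3(BJ)/def2-SVP throughout: electronic energies in the gas phase, with barriers from the minimum at the reactant end of the path. At M06-2X/def2-TZVP this step's barrier is 84.9 kcal/mol, at ωB97M-V/def2-TZVP 85.0 kcal/mol: a move by +0.1 kcal/mol. Of its class 48 steps are computed alike: for them that move has a median of +0.3 kcal/mol, and eight of ten lie between -0.4 kcal/mol and +1.1 kcal/mol: this step lies inside that span. A small median move, +0.3 kcal/mol: what counts on a next step of this class computed alike is the allowance, 0.8 kcal/mol around the barrier at M06-2X/def2-TZVP with the median added: it held in eight of ten or more of these steps. For this step too the sum came within the allowance: 85.2 kcal/mol, 0.2 kcal/mol from its barrier at ωB97M-V/def2-TZVP; taken as it is, the barrier at M06-2X/def2-TZVP misses that at ωB97M-V/def2-TZVP by 0.1 kcal/mol; this step is itself among the 48 steps counted.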